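`C[CH:5]1[CH2:4][O:1][CH:9]1N`

Start with the bonds. C5-C4 breaks. C9-O1 breaks. Those are the two bonds I have to cut in `C[CH:5]1[CH2:4][O:1][CH:9]1N`. What stays joined? C9-C5 stays, and it rises to a double bond. C4-O1 stays, and it rises to a double bond as well.

Now I read the ring as drawn. The molecule `C[CH:5]1[CH2:4][O:1][CH:9]1N` is a ring of four atoms: one oxygen and three carbons. O1 is bonded to C4 and to C9. C5 is bonded to C4 and to C9. C5 carries the methyl group. C9 carries the amino group. The two bonds to be cut lie opposite each other in this ring, so cutting them splits the ring into two pieces of two atoms each.

Which pieces? C5 and C9 leave as one fragment, with the methyl group and the amino group still attached. That is `C/C=C/N`. C4 and O1 leave as the other fragment. That is `C=O`. I write the whole step once to check the labels: `C[CH:5]1[CH2:4][O:1][CH:9]1N>>C/[CH:5]=[CH:9]/N.[O:1]=[CH2:4]`. Every atom is in place. I move on.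

At the saddle point the reacting atoms form a ring of four atoms: O1, C4, C5 and C9.

Now the questions. How high is the barrier for this splitting? How does the number differ when the level is changed on the same optimised structures? What does the dispersion term do to it? I commit to no answer of my own and let the computed values speak.

One convention comes before any energy: what follows is electronic energy at B3LYP-D3(BJ)/def2-SVP in the gas phase wherever nothing else is named, with each barrier counted from the minimum at the reactant end of the path.

I begin with the level of the geometry. Here the calculation finds a barrier of 43.8 kcal/mol in electronic energy above the minimum at the reactant end of the path at B3LYP-D3(BJ)/def2-SVP in the gas phase. For the energy between the two ends it yields a reaction energy of 9.0 kcal/mol in electronic energy between the minima at the two ends of the path at B3LYP-D3(BJ)/def2-SVP in the gas phase.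

Next I take the level whose name stands closest. The single points come out as a barrier of 44.5 kcal/mol in electronic energy above the minimum at the reactant end of the path at B3LYP/def2-SVP//B3LYP-D3(BJ)/def2-SVP in the gas phase. The two ends are separated by a reaction energy of 9.0 kcal/mol in electronic energy between the minima at the two ends of the path at B3LYP/def2-SVP//B3LYP-D3(BJ)/def2-SVP in the gas phase. As for my third question, at B3LYP-D3(BJ)/def2-SVP, in electronic energy, the D3(BJ) dispersion term moves the barrier, counted from the minimum at the reactant end of the path, by 0.7 kcal/mol, which counts as about the same.

Now the next level by name. The computed value is a barrier of 47.5 kcal/mol in electronic energy above the minimum at the reactant end of the path at M06-2X/def2-TZVP//B3LYP-D3(BJ)/def2-SVP in the gas phase. As for the shift, in electronic energy in the gas phase, the change from B3LYP-D3(BJ)/def2-SVP to M06-2X/def2-TZVP//B3LYP-D3(BJ)/def2-SVP raises the barrier, counted from the minimum at the reactant end of the path, by 3.8 kcal/mol. Between the ends this level has a reaction energy of 12.2 kcal/mol in electronic energy between the minima at the two ends of the path at M06-2X/def2-TZVP//B3LYP-D3(BJ)/def2-SVP in the gas phase.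

One level remains. For the splitting of the ring it has a barrier of 46.5 kcal/mol in electronic energy above the minimum at the reactant end of the path at ωB97M-V/def2-TZVP//B3LYP-D3(BJ)/def2-SVP in the gas phase. Between the ends I find a reaction energy of 13.5 kcal/mol in electronic energy between the minima at the two ends of the path at ωB97M-V/def2-TZVP//B3LYP-D3(BJ)/def2-SVP in the gas phase. And against the starting level, in electronic energy in the gas phase, the change from B3LYP-D3(BJ)/def2-SVP to ωB97M-V/def2-TZVP//B3LYP-D3(BJ)/def2-SVP raises the barrier, counted from the minimum at the reactant end of the path, by 2.7 kcal/mol.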